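`[C:1](=[CH2:7])(C(OC)=O)[C@H]1[C@@H]([C@H]2[C@H](C=O)CC[C@@H](O)[C@@H]2C[C@@H]1OC(C(CO)=C)=O)O.C[C:6](C)C`

C1 carries the ester group and a ring carbon of the substrate, and its double-bond partner C7 is a methylene end. C6, the radical carbon of the tert-butyl radical, carries three methyl groups. The step as drawn is `[C:1](=[CH2:7])(C(OC)=O)[C@H]1[C@@H]([C@H]2[C@H](C=O)CC[C@@H](O)[C@@H]2C[C@@H]1OC(C(CO)=C)=O)O.C[C:6](C)C>>[CH2:7]([C:1](C(=O)OC)[C@H]1[C@@H]([C@@H]2[C@@H](C[C@@H]1OC(C(=C)CO)=O)[C@H](O)CC[C@H]2C=O)O)[C:6](C)(C)C`.

As drawn, the step is an addition of a carbon radical at the unsubstituted end of an alkene that bears a carbonyl group.

Which bonds change? C7-C6 forms and C1-C7 becomes single. In the product the unpaired electron sits on C1.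

What should the structures lead one to expect? The forecaster reasoned that the radical was electron-rich and the alkene electron-poor, and that this polar match should lower the barrier. It judged that the three methyl groups on C6 would cancel part of that benefit. The ring carbon on C1 might also twist the ester group somewhat out of conjugation. Attraction between the two partners should be partly given up at the transition state, which would raise the barrier. The step should be clearly exothermic, so the forecaster expected an early transition state with a long forming bond. Repulsion from the methyl groups on C6 should keep that bond long.

How far apart are the reacting carbons at the saddle point? The computed structure has a C7-C6 length of 2.33 Å at the saddle, beside C1-C7 measuring 1.36 Å in the transition state. For comparison, the drawn double bond appears as C1-C7 at 1.33 Å at the path's reactant end, and the single bond appears as C1-C7 at 1.49 Å at the end of the path. The new bond appears as C7-C6 at 1.56 Å in the path's last minimum.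

The blind guess of 2.32 Å for C7-C6 in the transition structure came out 0.01 Å too short.

How large is the barrier? OrbMol v2 (a neural network potential) provided coordinates and energies. On energies, barriers start from the two partners' complex, as gas-phase electronic energy. The calculation gives a 1.3 kcal/mol barrier. The start is one located arrangement of the partners, in one conformer, which need not be the lowest.

The blind forecast of 6.0 kcal/mol for the barrier came out 4.7 kcal/mol too high.

And the energy of the product? This step carries a -26.9 kcal/mol reaction energy between the path's two minima. The potential approximates ωB97M-V with def2-TZVPD.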